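A: Start from the drawing, `N#C[C@@H:5](CN)[NH2:7]`. C5 is a stereocentre that carries four things: the cyano group, an aminomethyl arm, the amino nitrogen N7, and the hydrogen H5.

B: And the product?

A: `N#C[C-:5](CN)[NH3+:7]`. The former H5 now sits on N7, which is drawn as an ammonium centre with a positive formal charge, and C5 is drawn with a negative formal charge. The cyano group and the aminomethyl arm are drawn as they were.

B: So two bonds change. Name them.

A: C5-H5 breaks and N7-H5 forms. C5 and N7 are direct neighbours, so the hydrogen hops across one bond, and the reacting atoms C5, H5 and N7 form a ring of three atoms at the transition state.

B: Before anything is calculated for this molecule itself, what can we lean on?

A: A set of related hydrogen shifts.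

The members of the class share this much: N7-H5 forms, and C5-H5 breaks, from one reactant molecule, in the data set of Grambow, Pattanaik and Green, computed anew at B3LYP-D3(BJ)/def2-SVP. Nothing else is shared by rule. The numbers of the class are counted over 52 of the reactions of this class from the data set of Grambow, Pattanaik and Green that we have computed anew, drawn by lot, each with a path of our own that joins its two ends.

B: Geometry, then. How long is the breaking bond at those saddle points?

A: The set shows a median C5-H5 length of 1.39 Å at the transition states of the class. The spread is marked by a 10th-percentile C5-H5 length of 1.35 Å and a 90th-percentile C5-H5 length of 1.57 Å.

B: What does that give for our molecule?

A: For the breaking bond, the class card's estimate of 1.39 Å for C5-H5 at the transition state, made without this reaction, came out 0.01 Å too long. For the forming bond, the class card's estimate of 1.18 Å for N7-H5 at the transition state, made without this reaction, came out 0.01 Å too long.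

B: And the optimised saddle point of this reaction?

A: It has N7-H5 at 1.17 Å and C5-H5 at 1.38 Å at the transition state. As for its place on the path, the transition state is central.

B: Good. Now the cost. How are the energies counted?

A: One convention for what comes next: energies are given in electronic energy at ωB97M-V/def2-TZVP//B3LYP-D3(BJ)/def2-SVP in the gas phase, unless something else is named, and a barrier is counted from the minimum at the reactant end of the path.

B: Then where does the related set lie?

A: The anchor is a median barrier of the class of 69.9 kcal/mol in electronic energy above the minimum at the reactant end of the path. Around it stand a 10th-percentile barrier of the class of 63.2 kcal/mol and a 90th-percentile barrier of the class of 83.9 kcal/mol.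

B: That median is not this reaction's barrier. What was estimated for this shift in particular, and how did it fare?

A: Checked against the computed value, the class card's estimate of 70.0 kcal/mol for the barrier in electronic energy above the minimum at the reactant end of the path at ωB97M-V/def2-TZVP//B3LYP-D3(BJ)/def2-SVP in the gas phase, made without this reaction, came out 2.2 kcal/mol too high.

B: How far does such an estimate stray across the set?

A: The test by omission yields a mean absolute error of 6.9 kcal/mol for the card's own estimate of the barrier in electronic energy (the median of the other members), each member left out in turn.

B: Then give me this reaction's own energies, the climb and the end point.

A: From reactant minimum to the three-atom ring, the calculation finds a barrier of 67.8 kcal/mol in electronic energy above the minimum at the reactant end of the path at ωB97M-V/def2-TZVP//B3LYP-D3(BJ)/def2-SVP in the gas phase. The product with its two formal charges comes with a reaction energy of 40.6 kcal/mol in electronic energy between the minima at the two ends of the path at ωB97M-V/def2-TZVP//B3LYP-D3(BJ)/def2-SVP in the gas phase.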